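Let us begin with the groups on the reacting atoms in `FC(F)(F)/[CH:7]=[CH:4]/[CH:2]=[CH2:5].N#Cc1cccc([CH:1]=[O:3])c1>>N#Cc1cccc([C@@H:1]2[CH2:5][CH:2]=[CH:4][C@@H:7](C(F)(F)F)[O:3]2)c1`. C7, one end of the diene, bears the trifluoromethyl group, and C5, the other end, is a bare methylene. C1 is the aldehyde carbon; it bears the aryl ring, with the cyano group meta to it, and it is double-bonded to O3. C1-C5 forms and C7-O3 forms, so a six-membered ring closes. C1-O3 drops to a single bond, as do C5-C2 and C4-C7, while C2-C4 rises to a double bond.

The step drawn here, read from left to right, is a hetero-Diels-Alder reaction of a diene with a heterodienophile.

The forecaster reasoned that the trifluoromethyl group would deplete the diene termini. The cyano group should make the aldehyde more electrophilic. Neither normal nor inverse demand should then gain much, and a carbonyl with no acid to activate it should add to the cost. For the energy released, the forecaster pictured two pi bonds traded for two sigma bonds. It reasoned that the carbonyl pi bond would be strong and that the new carbon-oxygen sigma bond would only partly compensate. The aldehyde should also lose its conjugation with the ring. The forecaster concluded that the step should release less energy than an all-carbon version would.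

Now we fix our convention: what follows is electronic energy at ωB97M-V/def2-TZVP on geometries from B3LYP-D3(BJ)/def2-SVP in the gas phase, with each barrier counted from the separated molecules, wherever nothing else is named. This step's numbers are for its exo transition state, which lies above the endo one. Our reference value is a barrier of 27.8 kcal/mol at ωB97M-V/def2-TZVP//B3LYP-D3(BJ)/def2-SVP in the gas phase, in electronic energy, above the separated molecules. The blind forecast of 30.0 kcal/mol for the barrier in electronic energy above the separated molecules at ωB97M-V/def2-TZVP//B3LYP-D3(BJ)/def2-SVP in the gas phase came out 2.2 kcal/mol too high.

Let us walk along the kinds of energy. Adding zero-point energy, we write a barrier of 29.4 kcal/mol at ωB97M-V/def2-TZVP//B3LYP-D3(BJ)/def2-SVP in the gas phase, in electronic energy with zero-point energy, above the separated molecules. Enthalpy brings us to a barrier of 28.6 kcal/mol at ωB97M-V/def2-TZVP//B3LYP-D3(BJ)/def2-SVP in the gas phase, in enthalpy, above the separated molecules. For free energy we have a barrier of 43.1 kcal/mol at ωB97M-V/def2-TZVP//B3LYP-D3(BJ)/def2-SVP in the gas phase, in free energy (harmonic, 1 atm), above the separated molecules. Treating the low modes after Grimme, we reach a barrier of 44.4 kcal/mol at ωB97M-V/def2-TZVP//B3LYP-D3(BJ)/def2-SVP in the gas phase, in free energy (low modes after Grimme, 1 atm), above the separated molecules.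

The standard state of a free energy is the reference at which every species is counted: a fixed molarity for dissolved molecules, a fixed pressure for gases. On the molar reference we arrive at a barrier of 42.5 kcal/mol at ωB97M-V/def2-TZVP//B3LYP-D3(BJ)/def2-SVP in the gas phase, in free energy (low modes after Grimme, 1 M), above the separated molecules.

Where does the count start? The two partners also form a complex at the reactant end of the path, and from that minimum we count a barrier of 31.4 kcal/mol at ωB97M-V/def2-TZVP//B3LYP-D3(BJ)/def2-SVP in the gas phase, in electronic energy, above the complex of the two partners. Beside it stands a barrier of 34.8 kcal/mol at ωB97M-V/def2-TZVP//B3LYP-D3(BJ)/def2-SVP in the gas phase, in free energy (low modes after Grimme, 1 M), above the complex of the two partners.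

Now to where the step leads. The calculation gives a reaction energy of -25.7 kcal/mol at ωB97M-V/def2-TZVP//B3LYP-D3(BJ)/def2-SVP in the gas phase, in electronic energy, between the separate, relaxed molecules of the two sides. The blind forecast of -18.0 kcal/mol for the reaction energy in electronic energy between the separate, relaxed molecules of the two sides at ωB97M-V/def2-TZVP//B3LYP-D3(BJ)/def2-SVP in the gas phase came out 7.7 kcal/mol too high. The path shows a reaction energy of -22.1 kcal/mol at ωB97M-V/def2-TZVP//B3LYP-D3(BJ)/def2-SVP in the gas phase, in electronic energy, between the minima at the two ends of the path. We also note a reaction energy of -18.7 kcal/mol at B3LYP-D3(BJ)/def2-SVP in the gas phase, in electronic energy, between the minima at the two ends of the path.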